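`C=[C:9](C)[NH:6][CH:1](N)[N:4](C)C`

In this reaction N4-C9 has to form, N6-C9 has to break and C1-N4 has to break: `C=[C:9](C)[NH:6][CH:1](N)[N:4](C)C>>[H]/[N:6]=[CH:1]/N.C=[C:9](C)[N:4](C)C`. The bonds that change in this step: a carbon-nitrogen bond forms, two carbon-nitrogen bonds break and a carbon-nitrogen single bond becomes a double bond; the members of its class, steps that start from one molecule, drawn from a public data set and recomputed here, share this pattern. In the steps of one class the same bonds change and the same ones share an atom; the members have at most 10 non-hydrogen atoms. The reactant is a single open-chain molecule. C1 is a saturated carbon carrying one hydrogen and three nitrogens: an amino group, N4 and N6. N4 has two methyl groups and no hydrogen. N6 has one hydrogen and stands between C1 and C9. C9 is an alkene carbon, with a double bond to a methylene end and a methyl group as its other carbon neighbour. In the drawing, the chain from N4 to C9 runs through C1 and N6. N4 and C9 share no bond in the reactant. C1-N6 rises to a double bond. At the saddle point, the reacting atoms C1, N4, C9 and N6 form a ring of four atoms. The one molecule becomes two. One is formamidine, where C1 now has its double bond to N6, and N6 bears a single hydrogen as its only other neighbour. The other is an enamine, where C9 now bears N4 with its two methyl groups. In this class one molecule passes through the saddle point; its barriers here are measured from the minimum at the reactant end of the path, at B3LYP-D3(BJ)/def2-SVP, on that level's own geometries and harmonic frequencies, the gas ideal at 1 atm, 298.15 K. A free energy of activation holds more than the electronic barrier: the changes in zero-point energy and thermal enthalpy, and the entropy change times minus the temperature. The electronic barrier of this step, 71.2 kcal/mol, becomes 69.3 kcal/mol in free energy: the correction amounts to -1.9 kcal/mol. In the 156 steps counted for this class the median correction is -1.9 kcal/mol, four in five from -3.6 kcal/mol to -0.6 kcal/mol; this step's correction lies inside that range. To estimate a further step of this class, take 1.9 kcal/mol off its electronic barrier and expect to be within 1.7 kcal/mol, as for at least four in five counted steps. For this step the median correction gives 69.3 kcal/mol, the computed barrier 69.3 kcal/mol: a gap of 0.0 kcal/mol, inside the margin.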